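What happens in `Cc1ccc(-c2ccc(-[c:4]3[n:3][n:9][n:2](C)[n:1]3)o2)cc1>>Cc1ccc(-c2ccc([C:4]#[N+:1][N-:2]C)o2)cc1.[N:3]#[N:9]`, and what should I allow for its barrier when the calculation changes?

Two bonds have to break, C4-N3 and N2-N9, and the drawing shows no new bond between atoms that were apart. The step drawn here, read from left to right, is a loss of dinitrogen from a 2-substituted tetrazole to a nitrile imine.

Start with the reactant, `Cc1ccc(-c2ccc(-[c:4]3[n:3][n:9][n:2](C)[n:1]3)o2)cc1`. Its tetrazole ring has five members: C4 is the one carbon, and the four nitrogens run N3, N9, N2, N1 round from it, with N1 closing back onto C4. C4 carries a furan ring, bonded through a carbon next to the furan oxygen. The other carbon next to that oxygen carries a phenyl ring, and this phenyl ring has a methyl group para to the furan. N2, between N1 and N9, carries a second methyl group.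

Breaking C4-N3 and N2-N9 cuts the ring on both sides of the N3-N9 pair, and that pair leaves as `[N:3]#[N:9]`, with N3 and N9 joined by a triple bond. What is new in the other product, `C[N-:2][N+:1]#[C:4]c1ccc(-c2ccc(C)cc2)o1`, is the triple bond C4-N1, with a formal positive charge on N1; N2 now bears a formal negative charge and has N1 and its methyl group as its two neighbours.

Gas phase, electronic energies, barriers from the minimum at the reactant end of the path; the geometries come from B3LYP-D3(BJ)/def2-SVP. From B3LYP-D3(BJ)/def2-SVP to B3LYP-D3(BJ)/def2-TZVP this step's barrier goes from 43.4 kcal/mol to 39.8 kcal/mol: by -3.6 kcal/mol. The moves of 67 steps computed alike in its class have the median -3.4 kcal/mol; the middle eight tenths reach from -3.7 kcal/mol to -3.3 kcal/mol: this step lies inside that span. Take what B3LYP-D3(BJ)/def2-SVP gives for the barrier of a next step computed alike, add the class's median, and the result estimates the B3LYP-D3(BJ)/def2-TZVP barrier within an allowance of 0.3 kcal/mol: of the steps counted, eight of ten or more bear that out. Before anything is added, this step's two barriers stand 3.6 kcal/mol apart; once the median is added the distance is 0.2 kcal/mol (the sum: 40.0 kcal/mol): within the allowance. This step is itself among the 67 steps counted.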